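`C/[CH:7]=[C:9](/N)[CH:5]=O`

The reactant holds its reacting atoms on a chain of three carbons. C5 is the carbon of an aldehyde group, so it carries the oxygen and the hydrogen H5. C9, its neighbour, carries an amino group and is doubly bonded to C7, and C7 carries a methyl group and a hydrogen of its own. Written with labels, the step is `C/[CH:7]=[C:9](/N)[CH:5]=O>>C[CH2:7][C:9](N)=[C:5]=O`. H5 leaves C5 and ends on C7, and the amino group and the methyl group stay on the carbons that held them. C7-H5 forms and C5-H5 breaks. C9-C7 drops to a single bond and C9-C5 rises to a double bond, which leaves C5 doubly bonded to both C9 and its oxygen. C5 and C7 are not bonded to each other, and at the saddle point the reacting atoms form a ring of four atoms: H5, C5, C9 and C7.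

The saddle point and the minima on both sides were optimised at B3LYP-D3(BJ)/def2-SVP in gas phase, and every other level here is a single point on those structures. How high is the barrier to carrying H5 from C5 to C7 at the geometry's own level? What do the other levels give for the same saddle point, and how far does each stand from the geometry's own level? What reaction energy belongs to each?

Energies are given in electronic energy at B3LYP-D3(BJ)/def2-SVP in the gas phase, unless something else is named, and a barrier is counted from the minimum at the reactant end of the path. For this transfer of H5, the calculation finds a barrier of 67.9 kcal/mol in electronic energy above the minimum at the reactant end of the path at B3LYP-D3(BJ)/def2-SVP in the gas phase. Single points on the same saddle point and minima come next. With the dispersion term removed, the transfer has a barrier of 67.7 kcal/mol in electronic energy above the minimum at the reactant end of the path at B3LYP/def2-SVP//B3LYP-D3(BJ)/def2-SVP in the gas phase. The next single point gives the same transfer a barrier of 72.3 kcal/mol in electronic energy above the minimum at the reactant end of the path at M06-2X/def2-TZVP//B3LYP-D3(BJ)/def2-SVP in the gas phase. The last of the four levels assigns it a barrier of 70.5 kcal/mol in electronic energy above the minimum at the reactant end of the path at ωB97M-V/def2-TZVP//B3LYP-D3(BJ)/def2-SVP in the gas phase.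

Now the reaction energies, for the reactant and product drawn above. The calculation assigns the step a 12.6 kcal/mol reaction energy in electronic energy between the minima at the two ends of the path at B3LYP-D3(BJ)/def2-SVP in the gas phase. With the dispersion term removed, the step carries a 12.3 kcal/mol reaction energy in electronic energy between the minima at the two ends of the path at B3LYP/def2-SVP//B3LYP-D3(BJ)/def2-SVP in the gas phase. The third level in the sequence assigns a 10.6 kcal/mol reaction energy in electronic energy between the minima at the two ends of the path at M06-2X/def2-TZVP//B3LYP-D3(BJ)/def2-SVP in the gas phase, and the fourth a 10.2 kcal/mol reaction energy in electronic energy between the minima at the two ends of the path at ωB97M-V/def2-TZVP//B3LYP-D3(BJ)/def2-SVP in the gas phase.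

How far do the barriers stand from the one at the geometry's own level? At B3LYP-D3(BJ)/def2-SVP, in electronic energy, the D3(BJ) dispersion term moves the barrier, counted from the minimum at the reactant end of the path, by 0.1 kcal/mol, which counts as about the same. For the next single point, set against B3LYP-D3(BJ)/def2-SVP, M06-2X/def2-TZVP//B3LYP-D3(BJ)/def2-SVP raises the barrier, counted from the minimum at the reactant end of the path, by 4.4 kcal/mol, both in electronic energy in the gas phase. For the remaining level, set against B3LYP-D3(BJ)/def2-SVP, ωB97M-V/def2-TZVP//B3LYP-D3(BJ)/def2-SVP raises the barrier, counted from the minimum at the reactant end of the path, by 2.6 kcal/mol, both in electronic energy in the gas phase.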